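What could the forecaster see, and what not? It saw the reactant `C[C:3](C[CH:7]=[O:8])([OH:4])[CH2:6]O`, the product `C[C:3](C[CH:7]([OH:8])[CH2:6]O)=[O:4]`, the bonds that change and the method. It saw no energy, no length and no bond order from the calculation.

What do the drawn structures say? In the reactant C3 bears the hydroxyl group made of O4 and H4, and it bears the hydroxymethyl carbon C6. A methylene group joins C3 to the aldehyde carbon C7, which is doubly bonded to O8. In the product C6 sits on C7 and the former H4 sits on O8. C3-C6 breaks and O4-H4 breaks. C6-C7 forms and O8-H4 forms. C3-O4 rises to a double bond, and C7-O8 drops to a single bond. The six reacting atoms form a ring at the transition state.

How did the forecaster reason toward a barrier? The forecaster pictured a carbon handed between two carbons that only one methylene separates, in a tight four-centre arrangement of heavy atoms. It reasoned that such migrations are poorly stabilised, and that the migrating carbon has no group to spread the developing charge. It thought that the proton relay and the new carbonyl group at C3 would soften the cost, but it expected the climb to stay demanding.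

Where did it expect the saddle point to lie? The forecaster judged the two sides to be close in energy, so it expected a central transition state. It expected C3-C6 to be clearly stretched there. The proton H4 should, in the forecaster's view, be shared between the two oxygens, with O4-H4 lengthened accordingly.

What does the geometry look like? The saddle point shows C6-C7 at 2.13 Å and O8-H4 at 1.51 Å and C3-C6 at 2.33 Å and O4-H4 at 1.05 Å at the transition state.

How far has each bond changed there? A word on definitions: the bond orders are of Wiberg's kind, in the IAO basis and the charges are IAO charges, at B3LYP-D3(BJ)/def2-SVP on the data set's geometries. For the two carbon-carbon bonds, C3-C6 has made 69% of its change in bond order at the transition state, and C6-C7 has made 42% of its change in bond order. For the two bonds to hydrogen, O4-H4 has made 26% of its change in bond order, and O8-H4 has made 24% of its change in bond order. Over all four, the four forming and breaking bonds have made 40% of their change in bond order on average.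

How high is the barrier? One convention comes before the energies: unless something else is named, an energy here is an electronic energy at B3LYP-D3/TZVP in the gas phase, and a barrier is counted from the reactant as the data set optimised it on its own. The energies are the RGD1 data set's own, at B3LYP-D3/TZVP; the set assigned the saddle point to this reaction with a trained classifier and reports no path followed from it at a DFT level; bond orders and charges are ours, at B3LYP-D3(BJ)/def2-SVP on the data set's geometries. The calculation gives a barrier of 62.2 kcal/mol in electronic energy at B3LYP-D3/TZVP in the gas phase (above the reactant as the data set optimised it on its own). For the two sides it gives a reaction energy in electronic energy at B3LYP-D3/TZVP in the gas phase (between the molecules of the two sides, each as the data set optimised it on its own) that comes to -7.5 kcal/mol. At this level the reaction is more downhill than the forecaster expected when it judged the two sides close in energy. The way back has a 69.7 kcal/mol reverse barrier in electronic energy at B3LYP-D3/TZVP in the gas phase (above the product as the data set optimised it on its own).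

What became of each item? On the barrier: the blind forecast of 46.0 kcal/mol for the barrier in electronic energy at B3LYP-D3/TZVP in the gas phase (above the reactant as the data set optimised it on its own) came out 16.2 kcal/mol too low. On the place of the saddle point: the blind forecast that the transition state would be central holds: the saddle point is central. On the breaking carbon-carbon bond: the blind forecast of 2.15 Å for C3-C6 at the transition state came out 0.18 Å too short. On the breaking bond to hydrogen: the forecast of 1.20 Å for O4-H4 came out 0.15 Å too long, which counts as a hit.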